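How high is the barrier when the ethynyl group of this urea shifts from nitrogen to oxygen, how far does it change between two kinds of calculation, and what should I allow for on a next step of this kind?

Start with the groups at the reacting atoms in `C#[C:9][NH:2][C:5](N)=[O:4]>>[H]/[N:2]=[C:5](\N)[O:4][C:9]#C`: an ethynyl group sits on N2, and on the other side of N2 stands the carbonyl carbon C5, which bears O4 and an amino group.

What changes in this step is this: a carbon-oxygen bond forms, a carbon-nitrogen bond breaks, a carbon-nitrogen single bond becomes a double bond and a carbon-oxygen double bond becomes a single bond; the class of this step holds steps that start from one molecule, taken from two public data sets and computed anew, that share one pattern of such changes with it.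

For the class it counts which bonds change and which of them share an atom, nothing else in the molecule; no member has more than 10 non-hydrogen atoms.

The reactant is a urea in which one nitrogen, N2, carries the ethynyl group and one hydrogen, while the other nitrogen is an amino group. C9 is the inner carbon of the ethynyl group, triply bonded to the terminal carbon, which carries one hydrogen. In this single step C9-O4 forms and N2-C9 breaks, N2-C5 rises to a double bond and C5-O4 drops to a single bond. At the saddle point C9, N2, C5 and O4 form a ring of four atoms. The product is an isourea in which O4 now bears the ethynyl group and N2 bears a hydrogen and its new double bond to C5.

Barriers from the minimum at the reactant end of the path, in electronic energy, in the gas phase, on geometries optimised at B3LYP-D3(BJ)/def2-SVP.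

66.0 kcal/mol at B3LYP-D3(BJ)/def2-SVP, 64.8 kcal/mol at ωB97M-V/def2-TZVP: this step's barrier moves by -1.2 kcal/mol between the two.

In its class, 122 steps computed alike, the same change comes to -1.3 kcal/mol in the median and to between -2.6 kcal/mol and +2.0 kcal/mol in eight of ten: this step lies inside that span.

The class moves by -1.3 kcal/mol in the median, by less than its allowance; on a single step the median may help or not; for a next step computed alike expect the barrier at ωB97M-V/def2-TZVP within 3.3 kcal/mol of its barrier at B3LYP-D3(BJ)/def2-SVP plus the class's median: it held in eight of ten or more of these steps.

If nothing is added, this step's barrier at B3LYP-D3(BJ)/def2-SVP is 1.2 kcal/mol off the one at ωB97M-V/def2-TZVP; the class's median added gives a sum of 64.7 kcal/mol, 0.1 kcal/mol away: within the allowance.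

The 122 steps counted include this step.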